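Exam question: which bonds change when nitrous oxide meets this alkyne, and how high is the barrier of the step?

In `[N-:9]=[N+:1]=[O:8].C[C:4]#[C:5]c1ccc(Cl)cc1>>C[c:4]1[n:9][n:1][o:8][c:5]1-c1ccc(Cl)cc1`, a methyl group sits on C4 and a para-chlorophenyl group on C5, the two carbons of the triple bond. As drawn, from left to right, this step is a 1,3-dipolar cycloaddition of nitrous oxide to an alkyne.

Nitrous oxide is drawn as a chain of three atoms, N9, N1 and O8, joined by two double bonds, with a formal negative charge on the end atom N9 and a formal positive charge on the central atom N1. The oxygen O8 at the other end bears no charge. In the alkyne, neither C4 nor C5 carries a hydrogen. The reacting atoms are the two ends of the chain and the two carbons of the triple bond. Two bonds form: O8-C5 joins the oxygen to the carbon with the para-chlorophenyl group, and N9-C4 joins the end nitrogen to the carbon with the methyl group. O8-N1 drops to a single bond. C4-C5 is drawn as a triple bond on the left and as a ring bond on the right. The product has a new ring of five atoms and no formal charges, and its new bonds tie C4 to N9 and C5 to O8.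

The two barriers are taken from the separated molecules; one level serves throughout, B3LYP-D3(BJ)/def2-SVP, for geometries and harmonic frequencies too; free energies are for ideal gases at 1 atm each, 298.15 K; in this class two molecules meet at the saddle point. A Gibbs free energy of activation adds to the electronic barrier the changes in zero-point energy, thermal enthalpy and, times minus the temperature, entropy. This step's barrier: 24.6 kcal/mol in electronic energy, 36.7 kcal/mol in free energy; the correction is +12.1 kcal/mol. Two molecules become one unit at the saddle point, so free motion turns into vibration: the entropy term alone comes to +12.1 kcal/mol. A median correction of +11.0 kcal/mol comes from 119 counted steps of the class; the range +10.5 kcal/mol to +12.3 kcal/mol covers four of five; the step told here lies inside that range. With 11.0 kcal/mol added, the electronic barrier met the barrier in free energy within 1.3 kcal/mol in at least four of five counted steps; the same serves for a further step of the class. Checked on this step itself: 35.6 kcal/mol from the rule, 36.7 kcal/mol from the calculation, a distance of 1.1 kcal/mol, inside the margin.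

How often such an estimate holds was counted on some computed cases of the class; for further cases it may hold less often.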